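On seeing the structures, the forecaster thought of a four-centre exchange. The drawn reaction is `[H]/N=[C:6](/C)[NH2:1].C/[N:2]=[N:7]/N>>[H]/N=[C:6](/C)[N:7](N)[N:2](C)[NH2:1]`, and partner A is `[H]/N=[C:6](/C)[NH2:1]`, which bears N1 and C6, and partner B is `C/[N:2]=[N:7]/N`, which bears N2 and N7. Read off the drawing, C6-N1 breaks, N2-N1 forms, N7-C6 forms, and the azo bond N7-N2 drops to a single bond. The amino nitrogen N1 leaves the amidine carbon and ends on the methyl-bearing nitrogen of the other molecule, while the neighbouring nitrogen takes the vacated place on the carbon. The imine nitrogen and the methyl group on C6 stand unchanged on both sides of the arrow.

The forecaster reasoned that an exchange of this sort would find scant stabilising overlap, so that its barrier should be large. It thought that the substituents would do little to ease the step. The forecaster judged that the amino group on N7 could make that atom a fair nucleophile toward C6, and it thought this the one feature that would reduce the cost, but the premise is mistaken: that group's π donation makes the far nitrogen, N2, the nucleophilic end of the azo bond. The forecaster argued that the step should cost energy overall, since a nitrogen-nitrogen double bond would be traded for a weak single bond. From an energetically costly four-centre process the forecaster inferred a large barrier and a late transition state. At that point the breaking C6-N1 bond was expected to be long already, and the forming N2-N1 bond was expected to be fairly advanced.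

The optimised saddle point is a ring of four atoms, made up of C6, N1, N2 and N7, and it has a single imaginary frequency of 639i cm-1. The geometry comes before any energy. For the bond that brings N1 to its new place, the optimised structure has N2-N1 at 1.63 Å at the transition state. On this distance, the forecast of 1.76 Å for N2-N1 came out 0.13 Å too long, which counts as a hit. The same contact reaches N2-N1 at 1.39 Å at the product end of the path. The bond that N1 gives up starts with C6-N1 at 1.37 Å at the reactant end of the path, and the saddle point shows C6-N1 at 1.57 Å at the transition state. The forecast of 1.98 Å for C6-N1 came out 0.41 Å too long. The remaining new bond of the ring appears with N7-C6 at 1.97 Å.

How far has each bond come at this geometry? A word on definitions belongs here: the bond orders are of Wiberg's kind, in the IAO basis and the charges are IAO charges, at B3LYP-D3(BJ)/def2-SVP. By that count, N2-N1 stands at 73% of its change in bond order at the transition state, and C6-N1 stands at 34% of its change in bond order. For the bond from the azo nitrogen to the carbon, N7-C6 stands at 37% of its change in bond order. Over the set, the three forming and breaking bonds have made 48% of their change in bond order on average, and the calculation assigns a synchronicity of 0.74 at the transition state. As for the course of the path, along the path the bonds change in one stage. Regarding the place of the saddle point between the two ends: the blind forecast that the transition state would be late does not hold: this is a central transition state.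

The energies remain, and their convention has to be fixed: energies are given in electronic energy at M06-2X/def2-TZVP//B3LYP-D3(BJ)/def2-SVP in the gas phase, unless something else is named, and a barrier is counted from the complex of the two partners. The minima on either side of the saddle point are separated by a reaction energy of 33.3 kcal/mol in electronic energy between the minima at the two ends of the path at M06-2X/def2-TZVP//B3LYP-D3(BJ)/def2-SVP in the gas phase. A decomposition is available from another starting point: the 23.8 kcal/mol of electronic energy to distort partner A, the 40.3 kcal/mol of electronic energy to distort partner B and the electronic interaction energy of 17.1 kcal/mol between them add up to the barrier of 81.2 kcal/mol in electronic energy above the separated molecules at B3LYP-D3(BJ)/def2-SVP in the gas phase. Between the two molecules, the electronic distortion energy of partner A at B3LYP-D3(BJ)/def2-SVP in the gas phase, 23.8 kcal/mol, is smaller than that of partner B, 40.3 kcal/mol. The climb from the complex is found as a barrier in electronic energy above the complex of the two partners at M06-2X/def2-TZVP//B3LYP-D3(BJ)/def2-SVP in the gas phase that comes to 90.9 kcal/mol. Set against this value, the blind forecast of 49.0 kcal/mol for the barrier in electronic energy above the complex of the two partners at M06-2X/def2-TZVP//B3LYP-D3(BJ)/def2-SVP in the gas phase came out 41.9 kcal/mol too low.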